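A forecaster looking at this case could see the structures, the bonds that change, the level and the medium, and it could see no number of the calculation. The reaction as drawn is `C[C@@:2]12C[C@@H](Oc3ccccc3)[C@@H:8]([N:3]=[N:5]1)[N:4]=[N:1]2>>C[C:2]1=[N:5][N:3]=[CH:8][C@H](Oc2ccccc2)C1.[N:4]#[N:1]`. The step drawn here, read from left to right, is a retro-Diels-Alder loss of dinitrogen from the bridged adduct of an azine and an alkene or allene.

The left-hand structure can be read directly. C2 carries a methyl group and C8 carries a hydrogen, and two bridges of two nitrogens each span these carbons. One bridge runs through N1 and N4, the other through N5 and N3, and each contains a nitrogen-nitrogen double bond. A third bridge runs from C2 through a methylene carbon to the carbon bearing the phenoxy group, and that carbon is bonded to C8. C2-N1 and N4-C8 break, and N1 and N4 leave as dinitrogen. C2-N5 rises to a double bond, C8-N3 rises to a double bond, and N3-N5 drops to a single bond. The organic product on the right is a six-membered ring.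

From these structures the forecaster reasoned that the strong triple bond of the departing dinitrogen would make the step strongly downhill. The forecaster concluded that the transition state should be early. The forecaster judged that C2-N1 should be the more stretched of the two breaking bonds, because fully substituted C2 would support more positive or radical character as that bond lengthened. The forecaster thought that the oxygen of the neighbouring phenoxy group would make C8 less willing to develop charge, so that N4-C8 should stretch somewhat less. The forecaster reasoned that the conjugated ring product would keep the barrier moderate.

The first quantity to settle is the energy of the whole step, and that needs a convention. What follows is electronic energy at ωB97M-V/def2-TZVP on geometries from B3LYP-D3(BJ)/def2-SVP in the gas phase, with each barrier counted from the reactant at its lowest located minimum, wherever nothing else is named. Between the two sides of the equation the calculation places a -36.4 kcal/mol reaction energy at ωB97M-V/def2-TZVP//B3LYP-D3(BJ)/def2-SVP in the gas phase, in electronic energy, between the separate, relaxed molecules of the two sides.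

The height of the saddle point is the next question, and the medium comes first. Going from the gas phase to the SMD (solvation model based on density) continuum model of toluene at B3LYP-D3(BJ)/def2-SVP, in electronic energy, moves the barrier, counted from the reactant at its lowest located minimum, by 0.3 kcal/mol: the two values count as about the same. Likewise, going from the gas phase to the SMD (solvation model based on density) continuum model of acetonitrile at B3LYP-D3(BJ)/def2-SVP, in electronic energy, moves the barrier, counted from the reactant at its lowest located minimum, by 0.5 kcal/mol: the two values count as about the same. Then the method is varied. On the geometries optimised at B3LYP-D3(BJ)/def2-SVP, the saddle point's and those of the minima on both sides, the barrier in electronic energy above the reactant at its lowest located minimum in the gas phase comes to 9.8 kcal/mol at B3LYP-D3(BJ)/def2-SVP, 9.8 kcal/mol at B3LYP-D3(BJ)/6-31G(d), 13.4 kcal/mol at PBE0-D3(BJ)/def2-SVP, 13.0 kcal/mol at ωB97X-D/def2-TZVP and 12.7 kcal/mol at ωB97M-V/def2-TZVP. The blind forecast of 28.0 kcal/mol for the barrier in electronic energy above the reactant at its lowest located minimum at ωB97M-V/def2-TZVP//B3LYP-D3(BJ)/def2-SVP in the gas phase turned out 15.3 kcal/mol too high.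

The geometry of the saddle point comes next, beginning with the bond to the methyl-bearing carbon. The optimised structures have a C2-N1 distance of 1.49 Å at the reactant end of the path and a C2-N1 distance of 1.84 Å at the transition state. The forecast of 2.15 Å for C2-N1 turned out 0.31 Å too long. For the other breaking bond the calculation has an N4-C8 distance of 1.47 Å at the reactant end of the path and an N4-C8 distance of 1.79 Å at the transition state. The forecast of 2.05 Å for N4-C8 turned out 0.26 Å too long. Side by side, N4-C8 at the transition state, 1.79 Å, is shorter than C2-N1, 1.84 Å.

The saddle point can also be read through its bonding. Charges are IAO charges and bond orders are Wiberg bond orders in the IAO basis, at B3LYP-D3(BJ)/def2-SVP. The two breaking bonds appear as C2-N1 with a bond order of 0.53 at the transition state and N4-C8 with a bond order of 0.59. Within the remaining ring the structure has C2-N5 with a bond order of 1.26, C8-N3 with a bond order of 1.27 and N3-N5 with a bond order of 1.55. The departing pair of nitrogens has N1-N4 with a bond order of 2.34. The atoms of that pair can also be followed by charge. The calculation has N1 with a charge of -0.12 e at the reactant end of the path and N1 with a charge of -0.06 e at the transition state. For its partner atom it has N4 with a charge of -0.12 e at the reactant end of the path and N4 with a charge of -0.05 e at the transition state.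

How far has each breaking bond come on its way to the product? C2-N1 has covered 44% of the way to its product bond order, and N4-C8 has covered 40% of the way to its product bond order. C2-N1 and N4-C8 are about equally far along at the transition state. Along the path C2-N1 and N4-C8 change together, and along the path the bonds change in one stage. On average the two breaking bonds stand at 42% of their change in bond order at the transition state. The blind forecast that the transition state would be early does not hold: the transition state is central.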